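How high is the barrier of this step, when people quote several numbers for one saddle point?

Let us read the structures together: `N1(c2c[n:2]cc(Sc3ccccc3)c2)CCCNCC1.c1c(ccc(F)c1)[CH2:9][Br:5]>>c1c(F)ccc(c1)[CH2:9][n+:2]1cc(Sc2ccccc2)cc(N2CCNCCC2)c1.[Br-:5]`. In the substrate, N2 is a ring nitrogen flanked by two ring carbons that each carry a hydrogen. The substituents stand one carbon further out on each side: a phenylthio group and a saturated seven-membered ring with two nitrogens, joined through one of them. In the fluorobenzyl bromide, C9 is a methylene carbon that bears Br5 and a benzene ring with fluorine para to it. On the right of the arrow, N2-C9 forms, C9-Br5 breaks, N2 carries a formal positive charge and Br5 stands alone as bromide.

The change drawn is an SN2 attack on an alkyl halide by the ring nitrogen of a pyridine-type ring.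

So there is one saddle point to ask about. Which kind of energy are we quoting? From where is the count made? How far apart do the answers lie?

To fix the terms, barriers start from the isolated molecules, in gas-phase electronic energy, unless said otherwise. A neural network potential named OrbMol v2 supplied energies and coordinates. For this step the calculation finds a barrier that comes to 18.0 kcal/mol in electronic energy above the separated molecules. The path was traced from one initial conformer.

Next comes the kind of energy, and one term needs a word. The treatment of low modes after Grimme gives each vibration an entropy between that of a harmonic oscillator and that of a free rotor, closer to the rotor the softer the vibration, while zero-point energy and enthalpy stay harmonic. On the scale of free energy (low modes treated after Grimme, at 298 K and 1 atm), the barrier counted from the isolated molecules stands 15.0 kcal/mol higher than in electronic energy. That gives the step a barrier that comes to 33.0 kcal/mol in free energy above the isolated molecules.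

Now the zero of the count: from where is the barrier taken? The electronic barrier is 7.7 kcal/mol higher from the complex of both partners than from the separated molecules. For the same saddle point, the calculation then has a barrier that comes to 25.7 kcal/mol in electronic energy above the complex of the two partners. Its free-energy counterpart is a barrier that comes to 27.0 kcal/mol in free energy above the two partners' complex. The potential was trained to match ωB97M-V/def2-TZVPD.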